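Picture yourself in the forecaster's seat. What could it see? The two drawn molecules, the list of bonds that change, and the method to be used. What was hidden from it? Every energy, every length and every bond order of the calculation. Let us name the players: partner A is `[CH3:9][CH3:3]`, which bears H9, C3, H3 and C9, and partner B is `CC=[C:8]=[NH:4]`, which bears N4 and C8. The whole step reads `[CH3:9][CH3:3].CC=[C:8]=[NH:4]>>[CH2:9]=[CH2:3].C/C=[CH:8]\[NH2:4]`.

Read the drawing with me. Each carbon of partner A hands over one hydrogen. C3-H3 breaks and C9-H9 breaks. On the other molecule C8-H3 forms and N4-H9 forms. The two products are `C=C` and `C/C=C\N`. At the transition state the reacting atoms form a ring of six atoms.

Now the reasoning from the structures alone. The forecaster reasoned that the hydrogens leave from unactivated carbons with strong bonds, so that the donor should be a poor one. It reasoned that saturating the cumulated carbon-nitrogen bond would pay back only part of that cost. The step was therefore expected to be close to balanced in energy, and the climb was expected to be a hard one for two closed-shell molecules that have nothing polar to help them. On the two breaking bonds, the forecaster thought that the nitrogen with its lone pair would take its hydrogen readily, and that the central carbon of the cumulene would be the less eager taker. Oddly, you might say, it still guessed the bond to H3 to be the more stretched of the two at the saddle point. With balanced energetics and all four bonds pictured as partly made or partly undone, the forecaster concluded that the saddle point should lie in the middle of the path.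

So much for the view from outside. What does the optimised structure look like? Start with the bond on C3. The path sets out with C3-H3 measuring 1.10 Å at the reactant end of the path, and the saddle point has C3-H3 measuring 1.38 Å at the transition state. On that stretch, the forecast of 1.45 Å for C3-H3 came out 0.07 Å too long, which counts as a hit. Turn to the other carbon of partner A. There you find C9-H9 measuring 1.10 Å at the reactant end of the path and then C9-H9 measuring 1.32 Å at the transition state. The forecast of 1.35 Å for C9-H9 came out 0.03 Å too long, which counts as a hit. The two new bonds are found as C8-H3 measuring 1.30 Å and N4-H9 measuring 1.35 Å.

How far has each bond come? One definition is needed before you can ask that: by bond order is meant the Wiberg bond order in the IAO basis, by charge the IAO charge, at B3LYP-D3(BJ)/def2-SVP. For the two breaking bonds, C3-H3 has covered 54% of the way to its product bond order at the transition state, and C9-H9 has covered 48% of the way to its product bond order. For the two forming bonds, C8-H3 has covered 52% of the way to its product bond order, and N4-H9 has covered 46% of the way to its product bond order. If you want one figure for all four, on average the four forming and breaking bonds stand at 50% of their change in bond order. The calculation also reports a synchronicity of 0.96 at the transition state, and along the path the bonds change in one stage. Where on the path does the saddle point stand, then? The blind forecast that the transition state would be central holds: the transition state is central.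

Does charge move between the molecules? It does: partner A has given up 0.22 e of charge at the transition state, and partner B has taken up 0.22 e of charge at the transition state.

Now you need energies, and with them a convention: energies are given in electronic energy at ωB97M-V/def2-TZVP//B3LYP-D3(BJ)/def2-SVP in the gas phase, unless something else is named, and a barrier is counted from the complex of the two partners. What does it cost to bend each molecule into shape? The analysis finds 48.0 kcal/mol of electronic energy to distort partner A into its transition-state shape at B3LYP-D3(BJ)/def2-SVP in the gas phase. For the other molecule it finds 22.5 kcal/mol of electronic energy to distort partner B into its transition-state shape at B3LYP-D3(BJ)/def2-SVP in the gas phase. Against these stands an electronic interaction energy of -26.0 kcal/mol between the two distorted partners at the transition state at B3LYP-D3(BJ)/def2-SVP in the gas phase. Between the two ends the computed path has a reaction energy of 0.6 kcal/mol in electronic energy between the minima at the two ends of the path at ωB97M-V/def2-TZVP//B3LYP-D3(BJ)/def2-SVP in the gas phase.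

And how high is the climb itself? The calculation gives a barrier of 54.7 kcal/mol in electronic energy above the complex of the two partners at ωB97M-V/def2-TZVP//B3LYP-D3(BJ)/def2-SVP in the gas phase. Set against that number, the blind forecast of 50.0 kcal/mol for the barrier in electronic energy above the complex of the two partners at ωB97M-V/def2-TZVP//B3LYP-D3(BJ)/def2-SVP in the gas phase came out 4.7 kcal/mol too low.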